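Notes to self on the hydrogen shift in `O=[N+]([O-])c1ccc([C:8]2=[CH:6][CH:3]=[CH:2]C[CH2:4]2)cc1`. On seeing the structures, the forecaster thought of a hydrogen walking from one end of a diene to the other within a single pericyclic event. What the drawing gives: the ring has six members, the nitrophenyl group sits on C8, and C4 next to it carries H4. The full labelled step is `O=[N+]([O-])c1ccc([C:8]2=[CH:6][CH:3]=[CH:2]C[CH2:4]2)cc1>>O=[N+]([O-])c1ccc([C:8]2=[CH:4]C[CH2:2][CH:3]=[CH:6]2)cc1`. H4-C4 breaks and H4-C2 forms. In the drawing C4-C8 rises to a double bond and so does C6-C3. C8-C6 drops to a single bond, and C3-C2 does likewise. The product is `O=[N+]([O-])c1ccc(C2=CCCC=C2)cc1`.

Now the forecast itself. The forecaster reasoned that the hydrogen would have to pass through a point roughly equidistant from both carbons, with one bond partly broken and the other partly formed. It reasoned that this should make the shift intrinsically demanding. The forecaster judged that the aryl group could spread out some of the electron density of the transition state, and that this would trim the barrier a bit. The forecaster assumed the two ends of the migration to be electronically alike, so it expected a nearly symmetric saddle point. The breaking bond to C4 was expected to be marginally the shorter of the two, since the forecaster thought the aryl-bearing end would stabilise the departing side slightly. From the symmetry argument the forecaster concluded that the transition state would be central.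

On to the calculation, geometry before energy. The optimised saddle point carries a single imaginary frequency of 1540i cm-1, and it has H4-C2 measuring 1.51 Å at the transition state. The forecast of 1.43 Å for H4-C2 came out 0.08 Å too short, which counts as a hit. The other contact of the migrating hydrogen appears as H4-C4 measuring 1.52 Å, where the starting structure had H4-C4 measuring 1.11 Å at the reactant end of the path. For this bond, the blind forecast of 1.40 Å for H4-C4 at the transition state came out 0.12 Å too short, which counts as a hit.

Next question: how far have the bonds come at that point? A convention to keep in mind: charges are IAO charges and bond orders are Wiberg bond orders in the IAO basis, at B3LYP-D3(BJ)/def2-SVP. In the computed bond orders, H4-C2 has covered 47% of the way to its product bond order at the transition state, and H4-C4 has covered 54% of the way to its product bond order. The carbon skeleton at the same point shows C4-C8 with a bond order of 1.35, C6-C3 with a bond order of 1.47 and C8-C6 with a bond order of 1.38. On average the two forming and breaking bonds stand at 50% of their change in bond order. Regarding the place of the saddle point on the path, the blind forecast that the transition state would be central holds: this is a central transition state.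

Finally the energy. Convention again: energies are given in electronic energy at ωB97M-V/def2-TZVP//B3LYP-D3(BJ)/def2-SVP in the gas phase, unless something else is named, and a barrier is counted from the reactant at its lowest located minimum. The two sides of the reaction are separated by a reaction energy of 0.7 kcal/mol in electronic energy between the separate, relaxed molecules of the two sides at ωB97M-V/def2-TZVP//B3LYP-D3(BJ)/def2-SVP in the gas phase. The climb to the saddle point comes out as a 45.1 kcal/mol barrier in electronic energy above the reactant at its lowest located minimum at ωB97M-V/def2-TZVP//B3LYP-D3(BJ)/def2-SVP in the gas phase. On that height, the blind forecast of 38.0 kcal/mol for the barrier in electronic energy above the reactant at its lowest located minimum at ωB97M-V/def2-TZVP//B3LYP-D3(BJ)/def2-SVP in the gas phase came out 7.1 kcal/mol too low.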